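Which bonds have to be made and broken in `COC(=O)[C:7]1(C(=O)OC)[CH2:8][N:4]1c1ccc(Br)cc1>>COC(=O)[C-:7](C(=O)OC)[N+:4](c1ccc(Br)cc1)=[CH2:8]`? C7-C8 breaks and N4-C8 rises to a double bond. No bond forms between atoms that were apart, and one molecule gives one molecule, with the same atoms on both sides.

What does the starting structure look like? The reactant `COC(=O)[C:7]1(C(=O)OC)[CH2:8][N:4]1c1ccc(Br)cc1` is an aziridine, a three-membered ring of N4, C7 and C8. N4 carries a bromophenyl group, with the bromine para to the nitrogen. C7 carries two methyl ester groups and no hydrogen. C8 is a methylene carbon with two hydrogens. Every atom of this ring is neutral as drawn.

What does the ring become? The product `[CH2:8]=[N+:4](c1ccc(Br)cc1)[C-:7](C(=O)OC)C(=O)OC` has an open chain of three atoms, with C8 at one end, N4 in the middle and C7 at the other end. N4 stays bonded to C7 and to its bromophenyl group, and C8 keeps both hydrogens. The ester groups stay on C7 and the drawn aryl ring is the same on both sides.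

Where do the electrons go as drawn? C7-C8 breaks, and its pair of electrons ends as a lone pair on C7. That carbon now has three neighbours and a formal minus, and two carbonyl carbons stand directly beside it. N4-C8 rises to a double bond, built from the lone pair of N4, and N4 carries a formal plus. The two formal charges stand on neighbouring atoms and cancel, so the product is neutral overall, as the reactant is.

What does it cost to break C7-C8?

Each number in a solvent rests on single points at the gas-phase geometries, in electronic energy at B3LYP-D3(BJ)/def2-SVP, and is set against the gas phase; the barrier is counted from the minimum at the reactant end of the path; up to 0.5 kcal/mol counts as about the same.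

In the calculation, the ring opening has a barrier of 28.3 kcal/mol in the gas phase.

In acetonitrile the conductor-like model lowers the barrier by 1.8 kcal/mol and SMD lowers it by 0.9 kcal/mol.

In toluene the conductor-like model lowers the barrier by 0.9 kcal/mol and SMD lowers it by 0.4 kcal/mol: the second counts as about the same as in the gas phase.

In the conductor-like model the barrier comes out 0.9 kcal/mol lower in acetonitrile than in toluene.

The charges are IAO charges.

The labelled atoms are N4, which bears the bromophenyl group, C7, which bears the two ester groups, and C8, the methylene carbon; at them C7-C8 breaks and N4-C8 rises to a double bond.

Signs aside, the labelled atoms bear 0.12 e less charge at the transition state than at the reactant end of the path.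

In every 100 steps computed alike whose labelled atoms bear over 0.10 e less charge, signs aside, at the transition state, acetonitrile in the conductor-like model lowers the barrier in 31, raises it in 34 and leaves it about the same in 35: this step belongs to the 31 with the lower barrier; in SMD acetonitrile lowers this step's barrier.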